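Which end of the azide bonds to the carbon that carries the methylsulfonyl group? Start with the drawings, as you would at the board. In `N#CC[N:9]=[N+:1]=[N-:2]` you see a chain of three nitrogens. N9 bears the cyanomethyl group, N1 stands in the middle with a formal positive charge, and N2 is the terminal atom with a formal negative charge. In `CS(=O)(=O)[C:4](C)=[CH2:7]` the double bond joins C4, which carries a methyl group and the methylsulfonyl group, to C7, a methylene end.

What has to happen? N9 and N2, the two ends of the chain, must each bond to one of the two alkene carbons. The ring that closes holds five atoms: N9, N1, N2, C7 and C4. C4-C7 drops to a single bond, and N9-N1 drops to a single bond as well.

Where, then, is the fork? It lies in which nitrogen meets which carbon. On the substituted carbon at terminal nitrogen path, N9-C7 forms and N2-C4 forms. The product of that path is `C[C@:4]1(S(C)(=O)=O)[CH2:7][N:9](CC#N)[N:1]=[N:2]1`. On the substituted carbon at substituted nitrogen path, N9-C4 forms and N2-C7 forms. Here the product is `C[C@]1(S(C)(=O)=O)CN=NN1CC#N`.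

Three questions are now open, and you should keep them in mind. How far has each new bond come at the transition state? How high is each barrier? How do the two transition states differ?

In both transition states the reacting atoms form a ring of five atoms. To follow the bonds you need one convention: the bond orders are of Wiberg's kind, in the IAO basis, at B3LYP-D3(BJ)/def2-SVP.

Take the substituted carbon at terminal nitrogen path. How far have its two new bonds come? The calculation finds that N9-C7 has covered 38% of the way to its product bond order at the transition state of the substituted carbon at terminal nitrogen path, and N2-C4 has covered 31% of the way to its product bond order.

Now put the same question to the substituted carbon at substituted nitrogen path. In the optimised structure, N9-C4 has covered 32% of the way to its product bond order at the transition state of the substituted carbon at substituted nitrogen path, and N2-C7 has covered 41% of the way to its product bond order.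

How high are the barriers? You need the ground rules for the energies here: barriers are counted from the separated molecules; unless something else is named they are given in electronic energy, in the gas phase, at ωB97M-V/def2-TZVP//B3LYP-D3(BJ)/def2-SVP. With both paths on that common footing, going from the substituted carbon at substituted nitrogen path to the substituted carbon at terminal nitrogen path raises the barrier in electronic energy above the separated molecules at ωB97M-V/def2-TZVP//B3LYP-D3(BJ)/def2-SVP in the gas phase by 2.6 kcal/mol, from 14.5 kcal/mol to 17.1 kcal/mol.

Which path does that leave in front, then? The substituted carbon at substituted nitrogen path is favoured over the substituted carbon at terminal nitrogen path, of the paths computed.

What can you say about the two transition states side by side? Begin with the forming bonds. How do the two paths compare in their progress? The two paths are about the same in the mean share of their change in bond order that the two forming bonds have made and the synchronicity, all at the transition state.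

Where do the transition states stand along the way from the molecules to the ring? The transition state is early in both paths.

Now look at the far side of the fork, at the two ring products. Is one of them lower in energy? The reaction energy in electronic energy between the separate, relaxed molecules of the two sides at ωB97M-V/def2-TZVP//B3LYP-D3(BJ)/def2-SVP in the gas phase on the substituted carbon at substituted nitrogen path, -33.6 kcal/mol, and that on the substituted carbon at terminal nitrogen path, -33.5 kcal/mol, are about the same.

One more comparison remains for you to weigh against the gap you have already seen. What do the barriers look like at the level used for the geometries? The barrier in electronic energy above the separated molecules at B3LYP-D3(BJ)/def2-SVP in the gas phase on the substituted carbon at terminal nitrogen path, 10.1 kcal/mol, is higher than that on the substituted carbon at substituted nitrogen path, 5.7 kcal/mol.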